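`[CH:2]#[N+:9][CH2-:6].COC(OC)[C:8]#[CH:4]>>COC(OC)[C:8]1=[CH:4][CH:2]=[N:9][CH2:6]1`

`[CH:2]#[N+:9][CH2-:6].N#Cc1cccc([C:8]#[CH:4])c1>>N#Cc1cccc([C:8]2=[CH:4][CH:2]=[N:9][CH2:6]2)c1`

As drawn, from left to right, either reaction is a 1,3-dipolar cycloaddition of a nitrile ylide to an alkyne.

The dimethoxymethyl member and the 3-cyanophenyl member share one partner, the same nitrile ylide. In it, N9 carries a formal positive charge and is triple-bonded to C2, which bears one hydrogen; N9 is also singly bonded to the methylene end C6, which carries a formal negative charge. The other partner in each member is a terminal alkyne, with a hydrogen on C4 and a substituent on C8. Two bonds form in each reaction: C2-C4 joins the hydrogen-bearing end of the ylide to the alkyne terminus, and C6-C8 joins the methylene end to the substituted alkyne carbon. No bond is drawn as breaking. C4-C8 drops to a double bond, and the carbon-nitrogen triple bond of the ylide is drawn as a double bond in the product. The one group that changes stands directly on C8, an atom that gains a bond. In the dimethoxymethyl member it is a single carbon bearing one hydrogen and two methoxy groups. In the 3-cyanophenyl member it is a benzene ring joined to C8 through a ring carbon, with a cyano group at the meta position of that ring. Each product is a five-membered ring of C8, C4, C2, N9 and C6, with C6 as its methylene carbon and the group still on C8.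

No structure is optimised anew in the solvent model: the geometries are the gas-phase ones; gaps of 1.0 kcal/mol or less are left uncalled; for either member a barrier is the height above the separated molecules; every barrier below is an electronic energy at B3LYP-D3(BJ)/def2-SVP.

In the gas phase the barrier is 3.5 kcal/mol for the dimethoxymethyl member and 4.6 kcal/mol for the 3-cyanophenyl member; the dimethoxymethyl member's is the lower by 1.1 kcal/mol.

In a conductor-like polarizable continuum model of toluene, the dimethoxymethyl member has a barrier of 5.1 kcal/mol and the 3-cyanophenyl member one of 5.7 kcal/mol; with 0.6 kcal/mol between the two, the barriers are too close to call.

Between the gas phase and the conductor-like model of toluene the two barriers move by +1.6 kcal/mol (the dimethoxymethyl member) and +1.1 kcal/mol (the 3-cyanophenyl member); with its sign, as the 3-cyanophenyl member's barrier less the dimethoxymethyl member's, the gap reads +1.1 kcal/mol and then +0.6 kcal/mol: a move of 0.5 kcal/mol.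

Among 136 counted pairs that 153 reactions of the class form, a single barrier moves by a median of 1.0 kcal/mol, the gap of a pair by a median of 0.3 kcal/mol, signs left aside; eight of ten gaps stay within 0.5 kcal/mol; of the 99 pairs whose gap is called in the gas phase, the order in the conductor-like model of toluene is the same in 94, the reverse in none and too close to call in 5; this pair is among those counted.

Should a further pair of this class come up, the gap in the gas phase stands for the gap in the conductor-like model of toluene, give or take 0.5 kcal/mol in eight cases of ten; a barrier by itself moves by 1.0 kcal/mol in the median, at least twice as far as a gap (0.3 kcal/mol); these numbers are on the change of medium alone, not on how true the continuum model is.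

For this pair the gap's move is 0.5 kcal/mol: within the 0.5 kcal/mol that covers eight cases of ten; the pair's order, called in the gas phase, comes too close to call in the conductor-like model of toluene.

How often such an estimate holds was counted on some computed cases of the class; for further cases it may hold less often.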